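How high is the barrier of this step, and how far does the number differ from one level of theory to another?

Begin with the ring of atoms in which the bonds change, and the reaction as drawn shows where to look: `C/[CH:2]=[CH:5]/[CH:7]=[CH:6]/Cl.C[C:8]#[C:3]C#N>>C[C@@H:2]1[CH:5]=[CH:7][C@H:6](Cl)[C:3](C#N)=[C:8]1C`. As drawn, from left to right, this step is a Diels-Alder reaction with an alkyne as the dienophile.

The chain in `C/[CH:2]=[CH:5]/[CH:7]=[CH:6]/Cl` runs C2, C5, C7, C6, with a methyl group on C2 and chlorine on C6. In `C[C:8]#[C:3]C#N`, C8 and C3 share the triple bond, with a methyl group on C8 and a cyano group on C3. At the saddle point these atoms, the four of the chain and the two of the triple bond, form a ring of six atoms. Two bonds form, C2-C8 and C6-C3, and they close the ring of the product. C5-C7 rises to a double bond. C2-C5 drops to a single bond, and so does C7-C6. C8-C3, triple in the drawing of the reactant, stands as a double bond in the product.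

That much lies in the drawing. Two questions remain open. How high does the saddle point stand above the starting molecules? And what does each further level give for the same structures?

The saddle point and the minima on both sides were optimised at B3LYP-D3(BJ)/def2-SVP, and every other level here is a single point on those geometries. The setting, unless another is named: electronic energy, B3LYP-D3(BJ)/def2-SVP, the gas phase, with a barrier measured from the separated molecules. For these structures the calculation gives a barrier that comes to 18.9 kcal/mol in electronic energy above the separated molecules at B3LYP-D3(BJ)/def2-SVP in the gas phase. The step as a whole comes out with a reaction energy that comes to -59.6 kcal/mol in electronic energy between the separate, relaxed molecules of the two sides at B3LYP-D3(BJ)/def2-SVP in the gas phase.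

Now the single points, one functional after another. The first of them shows a barrier that comes to 29.7 kcal/mol in electronic energy above the separated molecules at B3LYP/6-31G(d)//B3LYP-D3(BJ)/def2-SVP in the gas phase. Over the whole step the result is a reaction energy that comes to -49.0 kcal/mol in electronic energy between the separate, relaxed molecules of the two sides at B3LYP/6-31G(d)//B3LYP-D3(BJ)/def2-SVP in the gas phase. Going from B3LYP-D3(BJ)/def2-SVP to B3LYP/6-31G(d)//B3LYP-D3(BJ)/def2-SVP, in electronic energy in the gas phase, raises the barrier, counted from the separated molecules, by 10.8 kcal/mol.

Next comes a second functional on the same basis set. This single point yields a barrier that comes to 22.7 kcal/mol in electronic energy above the separated molecules at M06-2X/6-31G(d)//B3LYP-D3(BJ)/def2-SVP in the gas phase. The step as a whole carries a reaction energy that comes to -62.4 kcal/mol in electronic energy between the separate, relaxed molecules of the two sides at M06-2X/6-31G(d)//B3LYP-D3(BJ)/def2-SVP in the gas phase. Going from B3LYP-D3(BJ)/def2-SVP to M06-2X/6-31G(d)//B3LYP-D3(BJ)/def2-SVP, in electronic energy in the gas phase, raises the barrier, counted from the separated molecules, by 3.8 kcal/mol.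

The remaining level has a functional and a basis set of its own. Here the saddle point stands at a barrier that comes to 25.2 kcal/mol in electronic energy above the separated molecules at ωB97X-D/6-311+G(d,p)//B3LYP-D3(BJ)/def2-SVP in the gas phase. For the whole step the calculation arrives at a reaction energy that comes to -61.8 kcal/mol in electronic energy between the separate, relaxed molecules of the two sides at ωB97X-D/6-311+G(d,p)//B3LYP-D3(BJ)/def2-SVP in the gas phase. Going from B3LYP-D3(BJ)/def2-SVP to ωB97X-D/6-311+G(d,p)//B3LYP-D3(BJ)/def2-SVP, in electronic energy in the gas phase, raises the barrier, counted from the separated molecules, by 6.3 kcal/mol.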